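In `COC[C:4]1=[C:2](C(=O)OC)[C:9](=[O:7])[C:5](=[O:6])[O:8]1>>COC[C:4]([C:2](C(=O)OC)=[C:9]=[O:7])=[O:8].[C-:5]#[O+:6]` the bonds that have to break are O8-C5 and C5-C9. As drawn, from left to right, this step is a loss of carbon monoxide from a furan-2,3-dione to an alpha-oxoketene.

The reactant is a five-membered ring of C4, C2, C9, C5 and O8, with a double bond between C2 and C4. C9 and C5 are neighbouring ring carbons, and each carries a carbonyl oxygen outside the ring: O7 on C9 and O6 on C5. O8 is the ring oxygen and links C5 to C4, so C5 is the carbonyl carbon of a cyclic ester, and C9 is a ketone carbon between C2 and C5. C4 bears a methoxymethyl group, and C2 bears a methyl ester group. Each of these two groups keeps its place in the product. No atom gains a new neighbour in this step: every bond that changes order joins the same two atoms on both sides of the arrow. With O8-C5 and C5-C9 gone, the ring is open, and C5 leaves with O6 as its one partner. C5-O6 rises to a triple bond, drawn with a formal negative charge on C5 and a formal positive charge on O6. In the organic product, O8-C4 rises to a double bond, C2-C4 drops to a single bond, and C9-C2 rises to a double bond. C4 is now a ketone carbon, and C9 is the central carbon of a ketene unit, doubly bound to both C2 and O7.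

Electronic energies in the gas phase, barriers from the reactant at its lowest located minimum; both levels on geometries from B3LYP-D3(BJ)/def2-SVP. This step's barrier is 26.3 kcal/mol at B3LYP/def2-SVP and 25.8 kcal/mol at B3LYP-D3(BJ)/def2-SVP: it moves by -0.5 kcal/mol. In its class, 219 steps computed alike, the same change comes to -0.5 kcal/mol in the median and to between -1.0 kcal/mol and -0.2 kcal/mol in eight of ten: this step lies inside that span. The class's median move, -0.5 kcal/mol, is small: what counts on a next step of this class computed alike is the allowance: the barrier at B3LYP/def2-SVP with the median added came within 0.5 kcal/mol of the barrier at B3LYP-D3(BJ)/def2-SVP in eight of ten or more of these steps. On this step itself 26.3 kcal/mol with the median added gives 25.8 kcal/mol, 0.0 kcal/mol from the 25.8 kcal/mol at B3LYP-D3(BJ)/def2-SVP: within that allowance.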